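Which bonds have to be made and broken in `O=[N+]([O-])c1cccc([C:7]#[N+:6][N-:4][CH:1]=[CH2:3])c1>>O=[N+]([O-])c1cccc([C:7]2=[N:6][N:4]=[CH:1][CH2:3]2)c1`? As drawn, from left to right, this step is a 1,5-electrocyclisation of an N-vinyl nitrile imine. Take the reactant atom by atom, with the drawing in front of you. You start from an open chain of five atoms: C7, N6, N4, C1, C3. C7 carries a phenyl ring, and on that ring a nitro group stands meta to C7. C7 is triply bonded to N6. N6 bears a formal plus charge and N4 a formal minus charge, and N4 is singly bonded to both N6 and C1. What do the two nitrogens carry beyond that? Neither bears a hydrogen or any other group. C1 bears one hydrogen and is doubly bonded to C3, and C3 is a methylene end with two hydrogens.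

So what has to happen? One new bond forms, C7-C3, and it joins the two ends of the chain. Does anything break outright? Nothing does: every atom pair bonded in the reactant stays bonded, and the other changes are changes of bond order. C1-C3 drops to a single bond. N4-C1 rises to a double bond. C7-N6 goes from triple to double as drawn. Does a hydrogen move? No, each carbon keeps the hydrogens it came with.

What is new in the product? A five-membered ring of three carbons and two nitrogens. In that ring C3 is a methylene group between C1 and C7, C7 holds the phenyl ring with its nitro group, and the formal charges on N6 and N4 are gone. Both barriers are electronic energies in the gas phase, counted from the reactant at its lowest located minimum, on geometries from B3LYP-D3(BJ)/def2-SVP. At B3LYP-D3(BJ)/def2-SVP this step's barrier is 17.7 kcal/mol, at ωB97M-V/def2-TZVP 13.1 kcal/mol: a move by -4.6 kcal/mol. The 99 steps of its class computed alike show -3.3 kcal/mol in the median for that change, eight of ten between -4.6 kcal/mol and -2.9 kcal/mol: this step lies at the lower edge of that span. In eight of ten or more of these steps the class's median, added to the barrier at B3LYP-D3(BJ)/def2-SVP, gave the barrier at ωB97M-V/def2-TZVP to within 1.3 kcal/mol: on a next step of the class computed alike allow for that much. For this step the sum is 14.4 kcal/mol and the barrier at ωB97M-V/def2-TZVP 13.1 kcal/mol: 1.3 kcal/mol apart, within the allowance; taken as it is, the barrier at B3LYP-D3(BJ)/def2-SVP misses that at ωB97M-V/def2-TZVP by 4.6 kcal/mol; this step is one of the 99 steps counted.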